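I read the drawing: `COC(=O)[c:7]1o[cH:9][cH:6][cH:3]1.c1cc(C[CH:1]=[O:4])co1>>COC(=O)[C@@:7]12O[C@@H:9]([CH:6]=[CH:3]1)[C@H:1](Cc1ccoc1)[O:4]2`. The ester group sits on C7, a ring carbon beside the ring oxygen. C9 stands on the other side of that oxygen and bears only hydrogen. In the other molecule, C1 is the aldehyde carbon, double-bonded to O4. A methylene group joins C1 to a second furan ring. I commit to the bond changes. C9-C1 is a new bond and C7-O4 is a new bond. C1-O4 drops to a single bond. C9-C6 and C3-C7 each drop to a single bond. C6-C3 rises to a double bond. The reacting atoms form a ring of six atoms at the transition state, and the path is exo.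

As drawn, from left to right, this step is a hetero-Diels-Alder reaction of a diene with a heterodienophile.

The forecaster reasoned that the furan would have to give up the stabilization of its ring. It reasoned that the ester group on C7 would draw electron density from the diene. The forecaster argued that the aldehyde would be an unactivated dienophile with a strong carbonyl pi bond. The forecaster judged this a hard step. For the far end, the forecaster thought that a new carbon-oxygen single bond would repay the lost carbonyl pi bond only in part. It concluded that the product would lie slightly uphill of the starting molecules.

Now I need a height. Unless something else is named, an energy here is an electronic energy at ωB97M-V/def2-TZVP on geometries from B3LYP-D3(BJ)/def2-SVP in the gas phase and a barrier is counted from the separated molecules. For this saddle point the calculation gives a 27.0 kcal/mol barrier above the separated molecules, in electronic energy at ωB97M-V/def2-TZVP//B3LYP-D3(BJ)/def2-SVP in the gas phase. As to the height of the saddle point, the blind forecast of 30.0 kcal/mol for the barrier in electronic energy above the separated molecules at ωB97M-V/def2-TZVP//B3LYP-D3(BJ)/def2-SVP in the gas phase came out 3.0 kcal/mol too high.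

I change the kind of energy, one move at a time. With zero-point energy, I write down a 28.6 kcal/mol barrier above the separated molecules, in electronic energy with zero-point energy at ωB97M-V/def2-TZVP//B3LYP-D3(BJ)/def2-SVP in the gas phase. Enthalpy comes next, with a 27.8 kcal/mol barrier above the separated molecules, in enthalpy at ωB97M-V/def2-TZVP//B3LYP-D3(BJ)/def2-SVP in the gas phase. Then comes free energy, with a 42.9 kcal/mol barrier above the separated molecules, in free energy (harmonic, 1 atm) at ωB97M-V/def2-TZVP//B3LYP-D3(BJ)/def2-SVP in the gas phase.

The treatment of low modes after Grimme gives each vibration an entropy between that of a harmonic oscillator and that of a free rotor, closer to the rotor the softer the vibration, while zero-point energy and enthalpy stay harmonic. That treatment brings a 43.6 kcal/mol barrier above the separated molecules, in free energy (low modes after Grimme, 1 atm) at ωB97M-V/def2-TZVP//B3LYP-D3(BJ)/def2-SVP in the gas phase.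

The standard state is my last switch. The harmonic treatment then gives a 41.0 kcal/mol barrier above the separated molecules, in free energy (harmonic, 1 M) at ωB97M-V/def2-TZVP//B3LYP-D3(BJ)/def2-SVP in the gas phase. The Grimme treatment gives a 41.7 kcal/mol barrier above the separated molecules, in free energy (low modes after Grimme, 1 M) at ωB97M-V/def2-TZVP//B3LYP-D3(BJ)/def2-SVP in the gas phase.

Next I keep the geometries and change the level. With the saddle point and the minima on both sides kept as optimised at B3LYP-D3(BJ)/def2-SVP, the barrier in electronic energy above the separated molecules in the gas phase comes to 25.1 kcal/mol at B3LYP-D3(BJ)/def2-SVP, 24.2 kcal/mol at B3LYP-D3(BJ)/6-31G(d), 29.8 kcal/mol at M06-2X/def2-TZVP, 28.4 kcal/mol at ωB97X-D/6-311+G(d,p) and 27.0 kcal/mol at ωB97M-V/def2-TZVP. I check each one against the geometry's own level.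

Set against B3LYP-D3(BJ)/def2-SVP, B3LYP-D3(BJ)/6-31G(d)//B3LYP-D3(BJ)/def2-SVP moves the barrier, counted from the separated molecules, by 0.9 kcal/mol: the two values count as about the same; both barriers are in electronic energy in the gas phase. Next, set against B3LYP-D3(BJ)/def2-SVP, M06-2X/def2-TZVP//B3LYP-D3(BJ)/def2-SVP raises the barrier, counted from the separated molecules, by 4.7 kcal/mol; both barriers are in electronic energy in the gas phase. And for the last one, set against B3LYP-D3(BJ)/def2-SVP, ωB97X-D/6-311+G(d,p)//B3LYP-D3(BJ)/def2-SVP raises the barrier, counted from the separated molecules, by 3.3 kcal/mol; both barriers are in electronic energy in the gas phase.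

Now I go to where the step leads. I note a reaction energy that comes to 21.4 kcal/mol between the minima at the two ends of the path, in electronic energy at B3LYP-D3(BJ)/def2-SVP in the gas phase. I note a reaction energy that comes to 13.4 kcal/mol between the minima at the two ends of the path, in electronic energy at ωB97M-V/def2-TZVP//B3LYP-D3(BJ)/def2-SVP in the gas phase. I note a reaction energy that comes to 4.6 kcal/mol between the separate, relaxed molecules of the two sides, in electronic energy at ωB97M-V/def2-TZVP//B3LYP-D3(BJ)/def2-SVP in the gas phase. The blind forecast of 2.0 kcal/mol for the reaction energy in electronic energy between the separate, relaxed molecules of the two sides at ωB97M-V/def2-TZVP//B3LYP-D3(BJ)/def2-SVP in the gas phase came out 2.6 kcal/mol too low.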